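`O=c1o[cH:5][cH:6][cH:1][cH:2]1.CC(=O)/[CH:8]=[CH:7]/C(F)(F)F`

C2-C7 and C5-C8: those are the two bonds you have to make, but between which atoms of which molecules? Here is the reaction as drawn: `O=c1o[cH:5][cH:6][cH:1][cH:2]1.CC(=O)/[CH:8]=[CH:7]/C(F)(F)F>>CC(=O)[C@H:8]1[C@H:5]2OC(=O)[C@H:2]([CH:1]=[CH:6]2)[C@@H:7]1C(F)(F)F`. As drawn, from left to right, this step is a Diels-Alder reaction of a 2-pyrone with an alkene. What is the ring molecule? It is a six-membered ring of five carbons and one oxygen, with a carbonyl group as part of the ring, right next to that oxygen. Walk round from the ring oxygen and you meet C5, C6, C1, C2 and then the carbonyl carbon. C5 and C2 are the reacting atoms of this molecule: C5 carries the ring oxygen, C2 carries the carbonyl carbon, and each has one hydrogen. And the other molecule? It is an open-chain alkene with a double bond C7-C8. C8 carries an acetyl group, C7 carries a trifluoromethyl group, and each has one hydrogen. Now join them: C2 takes C7 as a new partner, and C5 takes C8. Does any bond have to break outright? None does, as drawn; bond orders change instead. C7-C8 drops to a single bond. C2-C1 and C6-C5 each drop to a single bond, and C1-C6 rises to a double bond. What is new in the product? A six-membered ring of carbons runs through C2, C1, C6, C5, C8 and C7, and the ring oxygen and the carbonyl carbon now span it as a bridge from C5 to C2. Each of the four reacting atoms now has four single bonds, one of them to hydrogen. Geometries from B3LYP-D3(BJ)/def2-SVP; on them electronic energies in the gas phase, barriers from the separated molecules. At B3LYP/def2-SVP this step's barrier is 24.6 kcal/mol, at B3LYP-D3(BJ)/def2-SVP 11.7 kcal/mol: a move by -12.9 kcal/mol. Among the 180 steps of its class computed alike the median move is -12.4 kcal/mol; between -13.5 kcal/mol and -11.0 kcal/mol lie eight of ten: this step lies inside that span. For a next step of this class computed alike: add the class's median to the barrier at B3LYP/def2-SVP and allow for 1.4 kcal/mol: in eight of ten or more of these steps the sum lay that near the barrier at B3LYP-D3(BJ)/def2-SVP. Left as it stands, this step's 24.6 kcal/mol at B3LYP/def2-SVP lies 12.9 kcal/mol from its barrier at B3LYP-D3(BJ)/def2-SVP; adding the median gives 12.2 kcal/mol and leaves 0.5 kcal/mol: within the allowance. This step is itself among the 180 steps counted.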